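`COC[C:4]1([C:2](=O)[N:9]=[N+:6]=[N-:5])CC1>>COC[C:4]1([N:9]=[C:2]=O)CC1.[N:6]#[N:5]`

`O=[C:2]([N:9]=[N+:6]=[N-:5])[C:4]1(C2CCC2)CC1>>[N:5]#[N:6].O=[C:2]=[N:9][C:4]1(C2CCC2)CC1`

Taken from left to right as drawn, each of the two reactions is a Curtius rearrangement.

Single change between the two structures: where the methoxymethyl member has a methoxymethyl group on C4, the cyclobutyl member has a cyclobutyl group. Left-hand side, each member: one molecule, an acyl azide. C4 is a carbon of a three-membered ring; it carries the varied group and the carbonyl carbon C2, and C2 carries the oxygen and the azide chain N9, N6, N5. Right-hand side, each member: two molecules. One is an isocyanate, with C4 bonded to N9 and the chain N9, C2, oxygen attached there. The other is dinitrogen, made of N6 and N5. New on the right: C4-N9, which forms. Gone from the left: C4-C2 and N9-N6, which both break. C2-N9 rises to a double bond, and N6-N5 rises to a triple bond. Note for later: on both sides the varied group sits right on C4, an atom whose bonds change. Its neighbour on C4 is C2 on the left and N9 on the right. It is attached through its methylene carbon in the methoxymethyl member and through a ring carbon in the cyclobutyl member, and neither of those carbons has a bond that changes.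

Reaction energies are ranked with their signs, the more negative being the lower, and not ranked at 1.0 kcal/mol or less apart; in the solvent model no structure is relaxed again: reactants and products stand as optimised in the gas phase; neither the kind of energy nor the level changes: each number is an electronic reaction energy at B3LYP-D3(BJ)/def2-SVP; right-hand side less left-hand side, taken between the separate, relaxed molecules of the two sides: that is either member's reaction energy.

In the gas phase, -41.7 kcal/mol is computed as the reaction energy of the methoxymethyl member, -41.9 kcal/mol as that of the cyclobutyl member; neither is named as the lower, since 0.2 kcal/mol is too close to call.

In a conductor-like polarizable continuum model of acetonitrile the reaction energy of the methoxymethyl member is -42.6 kcal/mol and that of the cyclobutyl member -41.2 kcal/mol; the two differ by 1.4 kcal/mol, with the methoxymethyl member the lower.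

The cyclobutyl member's reaction energy less the methoxymethyl member's equals the energy of an exchange on paper, in which the cyclobutyl member's reaction runs forwards and the methoxymethyl member's backwards.

On going from the gas phase to the conductor-like model of acetonitrile the reaction energy of the methoxymethyl member shifts by -0.9 kcal/mol, the one of the cyclobutyl member by +0.7 kcal/mol; with its sign, the difference is -0.2 kcal/mol before and +1.4 kcal/mol after the change, 1.6 kcal/mol apart.

For 297 counted pairs from 203 reactions of the class, by size, reaction energies shift by 0.6 kcal/mol in the median and differences change by 0.4 kcal/mol; eight in ten differences change by no more than 0.9 kcal/mol; for the 148 pairs that can be ranked in the gas phase, the ranking in the conductor-like model of acetonitrile is the same in 124, reversed in none and too close to call in 24; this pair is one of the pairs counted for the class.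

On a further pair from this class, the difference in the conductor-like model of acetonitrile can be put equal to the one in the gas phase, a rule that is off by 0.9 kcal/mol or less eight times out of ten; in 124 of the 148 ranked pairs the lower member stays the same; single reaction energies are shifted more, but less than twice as much: 0.6 kcal/mol against 0.4 kcal/mol in the median; whether the continuum model is right in itself, these counts do not say.

In this pair the difference changes by 1.6 kcal/mol, outside the rule's 0.9 kcal/mol; in the gas phase no lower member can be named, while in the conductor-like model of acetonitrile the methoxymethyl member lies lower.

How often such an estimate holds was counted on some computed cases of the class; for further cases it may hold less often.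

On the same geometries the more reliable ωB97M-V/def2-TZVP gives gas-phase reaction energies of -51.2 kcal/mol for the methoxymethyl member and -50.1 kcal/mol for the cyclobutyl member. By those values the methoxymethyl member has the lower reaction energy.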